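In `CC(C)O/[CH:6]=[CH:5]/[CH2:8][CH2:9]/[CH:7]=[CH:4]/C` an isopropoxy group sits on C6, one end of the C5-C6 double bond, and a methyl group sits on C4, one end of the C4-C7 double bond. The two double bonds are joined through the methylene carbons C8 and C9: C5 is bonded to C8, C8 to C9, and C9 to C7. The substituted ends C4 and C6 are thus the termini of a chain of six carbon atoms. In the product `CC(C)O[C@H:6]([C@H:4](C)[CH:7]=[CH2:9])[CH:5]=[CH2:8]` these termini are bonded to each other, and each of them has become a stereocentre that carries its old substituent together with a vinyl group.

Reading the two structures against each other gives the bond changes. C4-C6 forms and C9-C8 breaks. C4-C7 drops to a single bond and so does C5-C6, while C7-C9 rises to a double bond, as does C8-C5. At the saddle point the reacting atoms form a ring of six atoms, in the boat shape. The saddle point and the minima on both sides were optimised at B3LYP-D3(BJ)/def2-SVP in the gas phase; every other level enters as a single point on those geometries.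

How high is the barrier of this step, and how far does the number depend on the level at which it is evaluated? A convention is needed before any energy is quoted: what follows is electronic energy at B3LYP-D3(BJ)/def2-SVP in the gas phase wherever nothing else is named, with each barrier counted from the reactant at its lowest located minimum.

The shifts are taken level by level, beginning with the same basis set and the plain parent method: set against B3LYP-D3(BJ)/def2-SVP, B3LYP/def2-SVP//B3LYP-D3(BJ)/def2-SVP raises the barrier, counted from the reactant at its lowest located minimum, by 4.6 kcal/mol, both in electronic energy in the gas phase. Next the basis set is exchanged: set against B3LYP-D3(BJ)/def2-SVP, B3LYP-D3(BJ)/6-31G(d)//B3LYP-D3(BJ)/def2-SVP moves the barrier, counted from the reactant at its lowest located minimum, by 0.6 kcal/mol, which counts as about the same, both in electronic energy in the gas phase. For the third level, set against B3LYP-D3(BJ)/def2-SVP, M06-2X/6-311+G(d,p)//B3LYP-D3(BJ)/def2-SVP raises the barrier, counted from the reactant at its lowest located minimum, by 5.2 kcal/mol, both in electronic energy in the gas phase. For the fourth, set against B3LYP-D3(BJ)/def2-SVP, ωB97X-D/def2-SVP//B3LYP-D3(BJ)/def2-SVP raises the barrier, counted from the reactant at its lowest located minimum, by 8.6 kcal/mol, both in electronic energy in the gas phase. For the fifth, set against B3LYP-D3(BJ)/def2-SVP, ωB97X-D/def2-TZVP//B3LYP-D3(BJ)/def2-SVP raises the barrier, counted from the reactant at its lowest located minimum, by 8.0 kcal/mol, both in electronic energy in the gas phase.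

What, then, are the barriers themselves? In the same order of levels, with the saddle point and the minima on both sides kept as optimised at B3LYP-D3(BJ)/def2-SVP, the barrier in electronic energy above the reactant at its lowest located minimum in the gas phase comes to 41.9 kcal/mol at B3LYP-D3(BJ)/def2-SVP, 46.6 kcal/mol at B3LYP/def2-SVP, 42.6 kcal/mol at B3LYP-D3(BJ)/6-31G(d), 47.1 kcal/mol at M06-2X/6-311+G(d,p), 50.5 kcal/mol at ωB97X-D/def2-SVP and 49.9 kcal/mol at ωB97X-D/def2-TZVP.

What does each level give for the energy of the product side against the reactant side? At the geometry's own level the computed result is a reaction energy in electronic energy between the separate, relaxed molecules of the two sides at B3LYP-D3(BJ)/def2-SVP in the gas phase that comes to 5.1 kcal/mol. The plain parent method yields a reaction energy in electronic energy between the separate, relaxed molecules of the two sides at B3LYP/def2-SVP//B3LYP-D3(BJ)/def2-SVP in the gas phase that comes to 7.6 kcal/mol. The exchanged basis set leads to a reaction energy in electronic energy between the separate, relaxed molecules of the two sides at B3LYP-D3(BJ)/6-31G(d)//B3LYP-D3(BJ)/def2-SVP in the gas phase that comes to 5.1 kcal/mol. The third level has a reaction energy in electronic energy between the separate, relaxed molecules of the two sides at M06-2X/6-311+G(d,p)//B3LYP-D3(BJ)/def2-SVP in the gas phase that comes to 3.5 kcal/mol. The fourth level returns a reaction energy in electronic energy between the separate, relaxed molecules of the two sides at ωB97X-D/def2-SVP//B3LYP-D3(BJ)/def2-SVP in the gas phase that comes to 5.2 kcal/mol. The fifth level closes the series with a reaction energy in electronic energy between the separate, relaxed molecules of the two sides at ωB97X-D/def2-TZVP//B3LYP-D3(BJ)/def2-SVP in the gas phase that comes to 5.0 kcal/mol.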